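Look at the step as drawn, `C[C:7]#[N+:2][N-:3]c1ccc(C#N)cc1.c1csc([CH:5]=[O:6])c1>>C[C:7]1=[N:2][N:3](c2ccc(C#N)cc2)[C@H:5](c2cccs2)[O:6]1`, and name the bonds that have to be made: C7-O6 and N3-C5. The step drawn here, read from left to right, is a 1,3-dipolar cycloaddition of a nitrile imine to a carbonyl group. And which bonds have to be broken? None is lost outright. C7-N2 is a triple bond on the left and a double bond on the right, and O6-C5 drops to a single bond.

Take the left side. What is `C[C:7]#[N+:2][N-:3]c1ccc(C#N)cc1`? C7 carries a methyl group and its triple bond to N2. N2 bears a formal positive charge and N3 a formal negative charge. N3 also carries a benzene ring, with a cyano group in the para position. What is the partner, `[O:6]=[CH:5]c1cccs1`? It is an aldehyde: C5 carries one hydrogen, its double bond to O6, and a thiophene ring, joined at the ring carbon next to sulfur.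

Now the right side. The product `C[C:7]1=[N:2][N:3](c2ccc(C#N)cc2)[C@H:5](c2cccs2)[O:6]1` is a single molecule with no formal charges, and it holds a five-membered ring. Which atoms make up that ring? Reading round it, you meet C7, N2, N3, C5 and O6. What do you see at the reacting atoms? C7 has the methyl group, O6 and its double bond to N2. N3 has three single bonds, to N2, C5 and the benzene ring. C5 has four different partners, and the drawing gives it one configuration.

All energies are electronic energies in the gas phase; a reaction energy is the difference between the separate, relaxed molecules of the two sides; the two levels differ in how the energy is computed, not in the structures: the geometries are those of B3LYP-D3(BJ)/def2-SVP. At B3LYP/def2-SVP this step's reaction energy is -40.7 kcal/mol; at B3LYP-D3(BJ)/def2-SVP it is -49.6 kcal/mol: a shift of -8.9 kcal/mol. Among the 80 steps counted for this class, the median shift is -6.5 kcal/mol and eight of ten fall between -8.6 kcal/mol and -4.4 kcal/mol; this step, one of those counted, lies under that span. With a further step of this class in hand, take 6.5 kcal/mol off its reaction energy at B3LYP/def2-SVP to estimate the one at B3LYP-D3(BJ)/def2-SVP; 2.1 kcal/mol is the margin (how far that span reaches from its median); the margin tells how well the one level can stand in for the other in this class, not how accurate either is. For this step the rule yields -40.7 kcal/mol less 6.5 kcal/mol, that is -47.2 kcal/mol; at B3LYP-D3(BJ)/def2-SVP the calculation gives -49.6 kcal/mol, 2.4 kcal/mol away, outside the margin; the rule aside, 8.9 kcal/mol separates the value at B3LYP/def2-SVP from the value at B3LYP-D3(BJ)/def2-SVP.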